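`CC(=O)O/[CH:8]=[CH:5]/[CH:9]=[CH2:2].O=C[C:3](F)=[CH2:6]`

The ring of reacting atoms at the saddle point of this step holds six atoms, C2, C9, C5, C8, C3 and C6, and the step as drawn is `CC(=O)O/[CH:8]=[CH:5]/[CH:9]=[CH2:2].O=C[C:3](F)=[CH2:6]>>CC(=O)O[C@H:8]1[CH:5]=[CH:9][CH2:2][CH2:6][C@@:3]1(F)C=O`. As drawn, from left to right, this step is a Diels-Alder reaction. One partner, `[CH2:2]=[CH:9]/[CH:5]=[CH:8]/OC(C)=O`, is a chain of four carbons, C8, C5, C9 and C2, with double bonds at C5-C8 and C2-C9 and an acetoxy group on C8. The other partner, `[CH2:6]=[C:3](F)C=O`, has a double bond at C6-C3, with C6 as a methylene end and with fluorine and a formyl group on C3. Two bonds form. C2-C6 closes between the two methylene ends, and C8-C3 closes between the two substituted carbons. In the drawn product, C9-C5 rises to a double bond, while C2-C9 drops to a single bond, C5-C8 drops to a single bond and C6-C3 drops to a single bond. The product `CC(=O)O[C@H:8]1[CH:5]=[CH:9][CH2:2][CH2:6][C@@:3]1(F)C=O` is a ring of six carbons that keeps the acetoxy group on C8 and carries fluorine and the formyl group on the neighbouring ring atom C3. The transition state between them is endo, with formyl as the reference group, and s-cis. It and the minima on both sides were optimised at B3LYP-D3(BJ)/def2-SVP, and each other level in this account is a single point on those geometries. How high is the barrier at the level of the optimisation? What does each single-point level do to that number, and what becomes of the reaction energy?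

Unless something else is named, barriers are counted from the separated molecules and given in electronic energy, in the gas phase, at B3LYP-D3(BJ)/def2-SVP. Three single points stand beside that reference. In the calculation, for the first single point, which changes the basis set alone, with B3LYP-D3(BJ)/def2-SVP as the reference, B3LYP-D3(BJ)/def2-TZVP//B3LYP-D3(BJ)/def2-SVP gives a barrier, counted from the separated molecules, that is 4.3 kcal/mol higher, in electronic energy in the gas phase. The second single point changes the method as well, and here with B3LYP-D3(BJ)/def2-SVP as the reference, M06-2X/def2-TZVP//B3LYP-D3(BJ)/def2-SVP gives a barrier, counted from the separated molecules, that is 7.3 kcal/mol higher, in electronic energy in the gas phase. The third single point likewise changes both method and basis set, and for it with B3LYP-D3(BJ)/def2-SVP as the reference, PBE0-D3(BJ)/def2-TZVP//B3LYP-D3(BJ)/def2-SVP gives a barrier, counted from the separated molecules, that is 1.7 kcal/mol higher, in electronic energy in the gas phase. The barriers themselves come next. With the saddle point and the minima on both sides kept as optimised at B3LYP-D3(BJ)/def2-SVP, the barrier in electronic energy above the separated molecules in the gas phase comes to 8.5 kcal/mol at B3LYP-D3(BJ)/def2-SVP, 12.8 kcal/mol at B3LYP-D3(BJ)/def2-TZVP, 15.8 kcal/mol at M06-2X/def2-TZVP and 10.2 kcal/mol at PBE0-D3(BJ)/def2-TZVP.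

The reaction energies take the same four levels in the same order. The calculation at the level of the optimisation gives a reaction energy of -45.0 kcal/mol at B3LYP-D3(BJ)/def2-SVP in the gas phase, in electronic energy, between the separate, relaxed molecules of the two sides. Computed for the first single point, the step has a reaction energy of -37.6 kcal/mol at B3LYP-D3(BJ)/def2-TZVP//B3LYP-D3(BJ)/def2-SVP in the gas phase, in electronic energy, between the separate, relaxed molecules of the two sides. The second single point yields a reaction energy of -45.5 kcal/mol at M06-2X/def2-TZVP//B3LYP-D3(BJ)/def2-SVP in the gas phase, in electronic energy, between the separate, relaxed molecules of the two sides. The third single point closes the series with a reaction energy of -47.9 kcal/mol at PBE0-D3(BJ)/def2-TZVP//B3LYP-D3(BJ)/def2-SVP in the gas phase, in electronic energy, between the separate, relaxed molecules of the two sides.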